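In `CC[C:8]#[N+:3][S-:9].CC(C)(C)[C:7]#[CH:2]>>CC[c:8]1[n:3][s:9][c:7](C(C)(C)C)[cH:2]1`, which bonds have to be made and broken, and how firmly can I rely on a single computed barrier for this step?

The step drawn here, read from left to right, is a 1,3-dipolar cycloaddition of a nitrile sulfide to an alkyne.

Two bonds have to be made, C8-C2 and S9-C7, and neither molecule has a bond that breaks outright. Let us take the two molecules in turn, reading only what is drawn. The nitrile sulfide `CC[C:8]#[N+:3][S-:9]` has a chain of three heavy atoms at its reacting end. C8 carries an ethyl group and is joined by a triple bond to N3. N3 bears a formal positive charge, and S9, the terminal atom bonded to N3, bears a formal negative charge. C8 and S9 are therefore the two ends that take up new bonds. The alkyne `[CH:2]#[C:7]C(C)(C)C` has its triple bond between C7 and C2. C7 carries a tert-butyl group, and C2 carries one hydrogen and stands at the end of the chain. The pairing as drawn joins the ethyl-bearing carbon C8 to the terminal carbon C2, and the sulfur S9 to the tert-butyl-bearing carbon C7. C8-N3 and C2-C7 are each drawn as triple bonds on the left and as ring bonds on the right. The sulfur-nitrogen bond of the nitrile sulfide stays in place. The product `CC[c:8]1[cH:2][c:7](C(C)(C)C)[s:9][n:3]1` is a five-membered ring with sulfur and nitrogen adjacent, built from three atoms of the nitrile sulfide and two of the alkyne, and its drawing carries no formal charges. On that ring, C8 keeps its ethyl group, C7 its tert-butyl group and C2 its hydrogen.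

Counted from the separated molecules: electronic energies, gas phase, geometries from B3LYP-D3(BJ)/def2-SVP throughout. This step's barrier is 12.4 kcal/mol at M06-2X/def2-TZVP and 11.1 kcal/mol at ωB97M-V/def2-TZVP: it moves by -1.3 kcal/mol. Its class, 298 steps computed alike, has a median of -1.8 kcal/mol for that change, with eight of ten from -2.5 kcal/mol to -1.2 kcal/mol: this step lies inside that span. A next step of this class computed alike: its barrier at M06-2X/def2-TZVP plus the class's median, give or take 0.7 kcal/mol, is what to expect at ωB97M-V/def2-TZVP: it held in eight of ten or more of these steps. On this step itself 12.4 kcal/mol with the median added gives 10.6 kcal/mol, 0.5 kcal/mol from the 11.1 kcal/mol at ωB97M-V/def2-TZVP: within that allowance.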